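The forecaster thought of one hydrogen travelling along a conjugated carbon chain when it saw `C=C(Cl)/[CH:5]=[CH:4]\[CH:7]=[CH:8]/[CH3:2]>>C=C(Cl)[CH2:5]/[CH:4]=[CH:7]\[CH:8]=[CH2:2]`. As drawn, from left to right, this step is a [1,5]-sigmatropic hydrogen shift.

Let us read the drawing slowly, on the board, before anything else. C2 is the methyl carbon and it carries H2. From C2 we walk along C8, C7 and C4 to C5, and C5 bears the chlorovinyl group. On the left, C4-C5 and C8-C7 are double bonds, and with the chlorovinyl double bond they form one conjugated line. On the right, C5 is saturated and stands between the chlorovinyl group and a conjugated pair of double bonds that runs out to a terminal methylene at C2. So the H2-C2 bond breaks and the H2-C5 bond forms. C2-C8 rises to a double bond, and so does C7-C4. C8-C7 drops to a single bond, and so does C4-C5.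

Now the reasoning from these structures alone. The forecaster pictured H2 crossing through a cyclic arrangement of the chain. The forecaster reasoned that the chlorovinyl group would lose its conjugation at the saturated C5. The forecaster judged that this loss and the new terminal methylene would make the right side less stable than the left. The forecaster thought the chlorine too remote from H2 to change the barrier much beyond that conjugation effect. The forecaster argued that the main cost would be the stretching of the hydrogen away from its carbon. The forecaster reasoned that an uphill step would push the transition state toward the product side and would raise the barrier somewhat. The breaking bond was expected to be longer than the forming one at the transition state. The forecaster concluded that the transition state would be late. The forecaster guessed a figure for the barrier and for each of the two carbon-hydrogen distances.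

Now we let the calculation speak, and we begin with the path itself. In the calculation the path runs in one stage, and the mode that carries H2 across has a single imaginary frequency of 1571i cm-1.

How far do the two distances stretch? On the methyl carbon we begin from H2-C2 at 1.10 Å at the reactant end of the path. Follow it along the path and we come to H2-C2 at 1.42 Å at the transition state. The forecast of 1.46 Å for H2-C2 came out 0.04 Å too long, which counts as a hit. On the receiving carbon the optimised structure has H2-C5 at 1.46 Å. The forecast of 1.38 Å for H2-C5 came out 0.08 Å too short, which counts as a hit. H2-C2 at the transition state, 1.42 Å, is shorter than H2-C5, 1.46 Å. Then comes H2-C5 at 1.10 Å at the product end of the path.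

We turn from distances to bonding. The bond orders are of Wiberg's kind, in the IAO basis and the charges are IAO charges, at B3LYP-D3(BJ)/def2-SVP. For the two bonds to H2 we find a bond order of 0.47 for H2-C2 at the transition state and a bond order of 0.43 for H2-C5. H2-C2 has covered 51% of the way to its product bond order, and H2-C5 has covered 47% of the way to its product bond order. On average the two forming and breaking bonds stand at 49% of their change in bond order. As for the position of the saddle point, the blind forecast that the transition state would be late does not hold: the saddle point is central. At the transition state, H2-C2 and H2-C5 are about equally far along. Along the path H2-C2 and H2-C5 change together. The computed measure of this is a synchronicity of 0.96 at the transition state. H2-C2 makes up 49% of the stretching of the two forming and breaking bonds in the imaginary mode, and H2-C5 makes up 51% of the stretching of the two forming and breaking bonds in the imaginary mode.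

What is the chain doing meanwhile? C2-C8 and C7-C4 are the two bonds that rise to double bonds. We read a bond order of 1.42 for C2-C8 at the transition state and a bond order of 1.52 for C7-C4. C8-C7 and C4-C5 are the two that drop to single bonds. For these we read a bond order of 1.40 for C8-C7 and a bond order of 1.30 for C4-C5.

Charges come next, each atom at its two places on the path. The migrating atom shows H2 with a charge of 0.14 e at the reactant end of the path beside H2 with a charge of 0.14 e at the transition state. The methyl carbon shows C2 with a charge of -0.39 e at the reactant end of the path beside C2 with a charge of -0.34 e at the transition state. The receiving carbon shows C5 with a charge of -0.15 e at the reactant end of the path beside C5 with a charge of -0.22 e at the transition state.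

That leaves the energy, the question we have kept for the end of the board. The level is ωB97M-V/def2-TZVP//B3LYP-D3(BJ)/def2-SVP in the gas phase and the energies are given in free energy (harmonic, 1 M), unless something else is named; a barrier is counted from the reactant at its lowest located minimum. For the step as a whole we have a reaction energy of 0.6 kcal/mol in free energy (harmonic, 1 M) between the separate, relaxed molecules of the two sides at ωB97M-V/def2-TZVP//B3LYP-D3(BJ)/def2-SVP in the gas phase. How high is the climb? It comes out as a 36.4 kcal/mol barrier in free energy (harmonic, 1 M) above the reactant at its lowest located minimum at ωB97M-V/def2-TZVP//B3LYP-D3(BJ)/def2-SVP in the gas phase. The blind forecast of 37.0 kcal/mol for the barrier in free energy (harmonic, 1 M) above the reactant at its lowest located minimum at ωB97M-V/def2-TZVP//B3LYP-D3(BJ)/def2-SVP in the gas phase came out 0.6 kcal/mol too high, which counts as a hit.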